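This one molecule can give two different alkenes, so which hydrogen does the oxygen take, the one on the propyl chain or the one on the ring?

Let us begin with the drawing, before any energy comes in. The starting molecule is `CC[CH2:4][C:7]1([N+:3](C)(C)[O-:6])CC[CH2:1]1`. It holds a four-membered carbon ring. One ring carbon, C7, carries two substituents: a propyl chain and a positively charged nitrogen, N3. That nitrogen bears two methyl groups and a negatively charged oxygen, O6. Now look at the carbons bonded to C7. The chain offers C4, its first carbon, and the ring offers a neighbour, C1. The labelled drawings mark the carbon whose hydrogen moves on each path: `CC[CH2:4][C:7]1([N+:3](C)(C)[O-:6])CCC1` has H4 on C4, and `CCC[C:7]1([N+:3](C)(C)[O-:6])CC[CH2:1]1` has H1 on C1. Keep those labels in mind. The two drawings show one molecule, with the atoms named for the path in question.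

That gives the fork. Path 1 is drawn as `CC[CH2:4][C:7]1([N+:3](C)(C)[O-:6])CCC1>>CC[CH:4]=[C:7]1CCC1.C[N:3](C)[OH:6]`. Here H4-O6 forms, H4-C4 breaks and C7-N3 breaks in the same step, and C4-C7 rises to a double bond. The alkene `CCC=C1CCC1` has its double bond outside the ring, and the second product is the hydroxylamine `CN(C)O`. Path 2 is drawn as `CCC[C:7]1([N+:3](C)(C)[O-:6])CC[CH2:1]1>>CCC[C:7]1=[CH:1]CC1.C[N:3](C)[OH:6]`. Here H1-O6 forms, H1-C1 breaks and C7-N3 breaks in the same step, and C1-C7 rises to a double bond. The alkene `CCC[C:7]1=[CH:1]CC1` has its double bond inside the ring, and the second product is again the hydroxylamine `C[N:3](C)[OH:6]`. So both paths use the same oxygen and break the same C7-N3 bond. They differ in the carbon that gives up its hydrogen.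

What would one expect from the structures alone? The forecaster reasoned that the ring would decide the matter. It reasoned that a double bond inside the ring would force two ring carbons toward planar geometry. It thought that a double bond outside the ring would flatten one ring carbon only. The forecaster expected that C4 would be free to take whatever geometry it likes. The forecaster argued that the rotatable chain would bring H4 into position at small cost. It thought that the ring would hold H1 in a less suitable position. The forecaster expected that all this would start to appear at the transition state. The forecaster expected that path 1 would have the lower barrier.

Unless the sentence names something else, read every energy as electronic energy at ωB97M-V/def2-TZVP on geometries from B3LYP-D3(BJ)/def2-SVP in the gas phase and every barrier as measured from the reactant at its lowest located minimum. The blind forecast that path 1 would have the lower barrier does not hold: the barrier in electronic energy above the reactant at its lowest located minimum at ωB97M-V/def2-TZVP//B3LYP-D3(BJ)/def2-SVP in the gas phase on path 1, 32.1 kcal/mol, and that on path 2, 32.4 kcal/mol, are about the same.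

Let us look at the atoms. By bond order is meant the Wiberg bond order in the IAO basis, by charge the IAO charge, at B3LYP-D3(BJ)/def2-SVP. Three distances are worth reading at each saddle point: the two to the moving hydrogen, and C7-N3.

On path 1, the optimised structure has H4-O6 at 1.31 Å and H4-C4 at 1.29 Å and C7-N3 at 2.19 Å at the transition state of path 1. At the transition state of path 1, H4-C4 and H4-O6 are about equally far along. The atoms of the breaking bond carry 0.23 e on H4 at the transition state of path 1 and -0.29 e on C4.

Turn now to path 2, and read it the same way. Its saddle point has H1-O6 at 1.29 Å and H1-C1 at 1.30 Å and C7-N3 at 2.22 Å at the transition state of path 2. H1-C1 and H1-O6 are about equally far along at the transition state of path 2. The atoms of the breaking bond carry 0.24 e on H1 at the transition state of path 2 and -0.30 e on C1.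

Now set the two structures side by side. The two paths are about the same in the C7-N3 distance, the charge on C7, the charge on N3 and the charge on O6, all at the transition state. The transition state is central in both paths.

You asked which hydrogen the oxygen takes, so come back to the barriers. The barrier in electronic energy above the reactant at its lowest located minimum at ωB97M-V/def2-TZVP//B3LYP-D3(BJ)/def2-SVP in the gas phase of path 2 and that of path 1 lie 0.3 kcal/mol apart, which counts as about the same. Path 1 and path 2 lie too close to name a winner.

Then comes the far end of each path, with the products apart. The reaction energy in electronic energy between the separate, relaxed molecules of the two sides at ωB97M-V/def2-TZVP//B3LYP-D3(BJ)/def2-SVP in the gas phase on path 2, 10.6 kcal/mol, is higher than that on path 1, 8.8 kcal/mol. And how do the two barriers stand at the level used for the geometries? The barrier in electronic energy above the reactant at its lowest located minimum at B3LYP-D3(BJ)/def2-SVP in the gas phase on path 1, 22.5 kcal/mol, and that on path 2, 22.4 kcal/mol, are about the same.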